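Notes on the azide and the alkene, working up from the drawings. The azide `COC(=O)[N:8]=[N+:9]=[N-:6]` has its ester group on N8, N8 is joined to N9, and N9 is joined to the bare terminal nitrogen N6. The alkene `CCC[C:7](C)=[CH2:4]` has a methyl and a propyl group on C7, while C4 is a bare methylene end. So each molecule has one end with substituents and one end without them, and there are two ways of pairing those ends.

The substituted carbon at substituted nitrogen path, drawn as `COC(=O)[N:8]=[N+:9]=[N-:6].CCC[C:7](C)=[CH2:4]>>CCC[C@:7]1(C)[N:8](C(=O)OC)[N:9]=[N:6][CH2:4]1`, forms N8-C7 and N6-C4 and ends at `CCC[C@@]1(C)CN=NN1C(=O)OC`. The substituted carbon at terminal nitrogen path, drawn as `COC(=O)[N:8]=[N+:9]=[N-:6].CCC[C:7](C)=[CH2:4]>>CCC[C@@:7]1(C)[N:6]=[N:9][N:8](C(=O)OC)[CH2:4]1`, forms N8-C4 and N6-C7 and ends at `CCC[C@:7]1(C)[CH2:4][N:8](C(=O)OC)[N:9]=[N:6]1`. Two bonds form on each path, and each product holds C7, N8, N9, N6 and C4 in a ring of five atoms. On both paths N8-N9 and C7-C4 drop to a single bond.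

What can be reasoned from the structures alone? The forecaster reasoned that the ester group would pull density out of the nitrogen chain. It reasoned that the decisive interaction would be the filled orbital of the alkene with the empty orbital of the azide. It reasoned that N6 would be the electrophilic end and that C4 would carry the larger lobe of the filled orbital. The forecaster expected that C4 bonding to N6 would leave positive character on C7, and that the methyl and propyl groups would stabilise it. The forecaster argued that the other pairing would put that positive character on a primary carbon, where it would be poorly stabilised. The forecaster expected that the substituted carbon at substituted nitrogen path would have the lower barrier, and it guessed a size for the gap.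

Convention for the energies: unless something else is named, barriers are counted from the separated molecules and given in electronic energy, in the gas phase, at ωB97M-V/def2-TZVP//B3LYP-D3(BJ)/def2-SVP. On the two barriers: the blind forecast that the substituted carbon at substituted nitrogen path would have the lower barrier holds: the barrier in electronic energy above the separated molecules at ωB97M-V/def2-TZVP//B3LYP-D3(BJ)/def2-SVP in the gas phase on the substituted carbon at substituted nitrogen path, 19.4 kcal/mol, is lower than that on the substituted carbon at terminal nitrogen path, 21.8 kcal/mol. The blind forecast of 3.0 kcal/mol for the gap by which the substituted carbon at substituted nitrogen path would lie below the other, both barriers taken in electronic energy above the separated molecules at ωB97M-V/def2-TZVP//B3LYP-D3(BJ)/def2-SVP in the gas phase, came out 0.6 kcal/mol too large, which counts as a hit.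

Now the saddle points. At each one the reacting atoms form a ring of five atoms. Take the pairing of C7 with N8: N8-C7 at the transition state of the substituted carbon at substituted nitrogen path, 2.25 Å, is longer than N6-C4, 2.14 Å. Then the pairing of C7 with N6: N8-C4 at the transition state of the substituted carbon at terminal nitrogen path, 2.18 Å, and N6-C7, 2.16 Å, are about the same. How far have these bonds come? Bond orders are Wiberg bond orders in the IAO basis, at B3LYP-D3(BJ)/def2-SVP. N8-C7 stands at 26% of its change in bond order at the transition state of the substituted carbon at substituted nitrogen path, and N6-C4 stands at 37% of its change in bond order. On the other pairing, N8-C4 stands at 31% of its change in bond order at the transition state of the substituted carbon at terminal nitrogen path, and N6-C7 stands at 35% of its change in bond order. For the position along the path, the transition state is early in both paths.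

Back to the energies, with both saddle points in view. The barrier in electronic energy above the separated molecules at ωB97M-V/def2-TZVP//B3LYP-D3(BJ)/def2-SVP in the gas phase of the substituted carbon at terminal nitrogen path lies 2.4 kcal/mol above that of the substituted carbon at substituted nitrogen path. The substituted carbon at substituted nitrogen path is favoured over the substituted carbon at terminal nitrogen path, of the paths computed.

What about the two products, `CCC[C@@]1(C)CN=NN1C(=O)OC` and `CCC[C@]1(C)CN(C(=O)OC)N=N1`? The reaction energy in electronic energy between the separate, relaxed molecules of the two sides at ωB97M-V/def2-TZVP//B3LYP-D3(BJ)/def2-SVP in the gas phase on the substituted carbon at substituted nitrogen path, -33.0 kcal/mol, and that on the substituted carbon at terminal nitrogen path, -33.3 kcal/mol, are about the same.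

One more pair of barriers to keep in these notes: the barrier in electronic energy above the separated molecules at B3LYP-D3(BJ)/def2-SVP in the gas phase on the substituted carbon at terminal nitrogen path, 14.4 kcal/mol, is higher than that on the substituted carbon at substituted nitrogen path, 11.9 kcal/mol.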